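The rings first: a norbornene cage shares atoms with a cyclohexane, that cyclohexane is fused to a cyclopentane, and a morpholine hangs apart from all of them on a methylene ether tether. Here is the molecule: `[CH2:1]1[N:6]([CH2:5]C(Cl)=C)[CH2:8][C@H:3]([O:4][C@H:2]1[O:7]C[C@@]12[C@H]3C=C(C(C)C)[C@@]1([C@@](C=O)([C@H]1[C@H](C2)[C@H](C)CC1)C3)C(O)=O)[CH3:9]`. The cage carries an aldehyde, a carboxylic acid and, on its alkene, an isopropyl group, while the cyclopentane carries a methyl group. You asked what the morpholine does when it moves, and the atoms C1-C2-O4-C3-C8-N6 make up that whole ring, with N6 and O4 sitting opposite each other. The step is a morpholine ring leaving its chair. Look at what rides on the ring: the tether enters through O7 on C2, the methyl group C9 sits on C3, and the chloroallyl group enters through C5 on N6. The energies and geometries were computed with the neural network potential OrbMol v2. The drawing leaves several things open. Which chair is the start, and what shape does the ring reach? How does N6 respond along the way, and how deep is the pucker at each point? What does the passage cost? The chair is the one in which O7 on C2 is equatorial, C9 on C3 is equatorial and C5 on N6 is equatorial. From the chair the ring passes to a boat-like form. In the chair the sum of the three bond angles at N6 is about 340°, at the saddle point 339°, in the boat-like form about 350°. In the chair the total pucker of the ring is 0.58 Å, at the transition state 0.56 Å, in the boat-like form 0.69 Å. The potential was trained to match ωB97M-V/def2-TZVPD. Now we can turn to the energies. Gas-phase electronic energy is meant, measured from the starting minimum, where nothing else is named. The ring crosses a saddle point 6.9 kcal/mol above the start in electronic energy, and that crossing costs a barrier of 7.5 kcal/mol in free energy at 298 K, low modes treated after Grimme. The barrier belongs to a single initial conformer. The second minimum sits 1.8 kcal/mol above the first in electronic energy. The boat-like form faces a barrier of 5.1 kcal/mol in electronic energy for the way back. In free energy at 298 K the end lies at 3.0 kcal/mol against the start. The opposite chair lies beyond this step and was not calculated.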